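`C=[C:8](C)[NH:2][C:9](C)=[O:1]`

Which groups sit at the reacting atoms? C8 carries a methyl group and a methylene end, the latter by a carbon-carbon double bond, and it is joined to N2. C9 carries a methyl group and a double bond to O1, and it too is joined to N2. N2 bears one hydrogen. The reaction as drawn is `C=[C:8](C)[NH:2][C:9](C)=[O:1]>>[H]/[N:2]=[C:9](\C)[O:1][C:8](=C)C`.

In this step, as in every member of its class, a carbon-oxygen bond forms, a carbon-nitrogen bond breaks, a carbon-nitrogen single bond becomes a double bond and a carbon-oxygen double bond becomes a single bond; the members are steps that start from one molecule, all from two public data sets and recomputed here. Of a structure only the changing bonds, and which of them have an atom in common, decide on membership; 10 non-hydrogen atoms is the largest member's size.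

What is the starting molecule? It is a secondary amide, `C=[C:8](C)[NH:2][C:9](C)=[O:1]`: N2 links an acetyl unit, made of C9, O1 and the methyl group on C9, to an isopropenyl group attached through C8.

Which bonds change? The isopropenyl group passes from N2 to O1. C8-O1 forms and N2-C8 breaks. N2-C9 rises to a double bond, and C9-O1 drops to a single bond.

What ring do the reacting atoms make? At the saddle point, C8, O1, C9 and N2 form a ring of four atoms.

What is new in the product? The product, `[H]/[N:2]=[C:9](\C)[O:1][C:8](=C)C`, is an imidate: O1 now bears both C9 and C8, and N2 bears a hydrogen and the double bond to C9.

Gas phase, electronic energies, barriers from the minimum at the reactant end of the path; the geometries come from B3LYP-D3(BJ)/def2-SVP.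

-3.1 kcal/mol: by so much this step's barrier moves from M06-2X/def2-TZVP, 67.1 kcal/mol, to ωB97M-V/def2-TZVP, 64.0 kcal/mol. Over 122 steps of the class, computed alike, that change has a median of -2.3 kcal/mol; its middle eight tenths run from -3.6 kcal/mol to -1.6 kcal/mol: this step lies inside that span. The barrier at ωB97M-V/def2-TZVP of a next step computed alike is estimated by its barrier at M06-2X/def2-TZVP with the class's median added, give or take 1.3 kcal/mol: it held in eight of ten or more of these steps. Left as it stands, this step's 67.1 kcal/mol at M06-2X/def2-TZVP lies 3.1 kcal/mol from its barrier at ωB97M-V/def2-TZVP; the sum with the median, 64.8 kcal/mol, is 0.8 kcal/mol off, within the allowance. This step is itself among the 122 steps counted.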